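Look at which groups sit on the reacting atoms in `Br/[CH:1]=[CH:2]/[CH:3]=[CH2:6].O=C[C:8](Cl)=[CH2:7]>>O=C[C@@:8]1(Cl)[C@H:1](Br)[CH:2]=[CH:3][CH2:6][CH2:7]1`. In the first molecule, C1 carries a bromine atom, and C6, at the other end of the chain, is a methylene end. In the second, C8 carries a chlorine atom and a formyl group, and C7 is a methylene end. What has to change? C6-C7 and C1-C8 are the two new bonds, and a six-membered ring closes. C2-C1 drops to a single bond, C6-C3 drops to a single bond, C7-C8 drops to a single bond, and C3-C2 rises to a double bond.

As drawn, from left to right, this step is a Diels-Alder reaction.

The saddle point and the minima on both sides were optimised at B3LYP-D3(BJ)/def2-SVP, and at the saddle point the reacting atoms form a ring of six atoms, in an exo shape, with the formyl group s-cis to the reacting C7-C8 double bond. Every other level you meet today is a single point on those geometries. So what are your questions? How high is the barrier at each level, and how far apart do the numbers lie?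

One convention comes in here: unless the sentence names something else, read every energy as electronic energy at B3LYP-D3(BJ)/def2-SVP in the gas phase and every barrier as measured from the separated molecules. The calculation gives a barrier that comes to 7.9 kcal/mol above the separated molecules, in electronic energy at B3LYP-D3(BJ)/def2-SVP in the gas phase. For the step as a whole, you get a reaction energy of -46.9 kcal/mol between the separate, relaxed molecules of the two sides, in electronic energy at B3LYP-D3(BJ)/def2-SVP in the gas phase.

Now the single points, one level at a time. Begin with B3LYP/def2-SVP. There you find a barrier that comes to 18.4 kcal/mol above the separated molecules, in electronic energy at B3LYP/def2-SVP//B3LYP-D3(BJ)/def2-SVP in the gas phase. Beside it stands a reaction energy of -36.0 kcal/mol between the separate, relaxed molecules of the two sides, in electronic energy at B3LYP/def2-SVP//B3LYP-D3(BJ)/def2-SVP in the gas phase. As for the shift, with B3LYP-D3(BJ)/def2-SVP as the reference, B3LYP/def2-SVP//B3LYP-D3(BJ)/def2-SVP gives a barrier, counted from the separated molecules, that is 10.5 kcal/mol higher, in electronic energy in the gas phase.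

Now change the basis set and take B3LYP/6-31G(d). The saddle point now lies at a barrier that comes to 18.4 kcal/mol above the separated molecules, in electronic energy at B3LYP/6-31G(d)//B3LYP-D3(BJ)/def2-SVP in the gas phase. The two ends of the step are separated by a reaction energy of -35.5 kcal/mol between the separate, relaxed molecules of the two sides, in electronic energy at B3LYP/6-31G(d)//B3LYP-D3(BJ)/def2-SVP in the gas phase. And the shift? With B3LYP-D3(BJ)/def2-SVP as the reference, B3LYP/6-31G(d)//B3LYP-D3(BJ)/def2-SVP gives a barrier, counted from the separated molecules, that is 10.5 kcal/mol higher, in electronic energy in the gas phase.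

What about B3LYP-D3(BJ)/6-31G(d)? On those geometries you get a barrier that comes to 7.8 kcal/mol above the separated molecules, in electronic energy at B3LYP-D3(BJ)/6-31G(d)//B3LYP-D3(BJ)/def2-SVP in the gas phase. Its companion number is a reaction energy of -46.5 kcal/mol between the separate, relaxed molecules of the two sides, in electronic energy at B3LYP-D3(BJ)/6-31G(d)//B3LYP-D3(BJ)/def2-SVP in the gas phase. For the shift, with B3LYP-D3(BJ)/def2-SVP as the reference, B3LYP-D3(BJ)/6-31G(d)//B3LYP-D3(BJ)/def2-SVP moves the barrier, counted from the separated molecules, by no more than 0.1 kcal/mol, in electronic energy in the gas phase: the two values count as about the same.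

Next on your list is M06-2X/6-31G(d). You read off a barrier that comes to 11.9 kcal/mol above the separated molecules, in electronic energy at M06-2X/6-31G(d)//B3LYP-D3(BJ)/def2-SVP in the gas phase. Next to that comes a reaction energy of -51.2 kcal/mol between the separate, relaxed molecules of the two sides, in electronic energy at M06-2X/6-31G(d)//B3LYP-D3(BJ)/def2-SVP in the gas phase. The shift is plain: with B3LYP-D3(BJ)/def2-SVP as the reference, M06-2X/6-31G(d)//B3LYP-D3(BJ)/def2-SVP gives a barrier, counted from the separated molecules, that is 4.0 kcal/mol higher, in electronic energy in the gas phase.

The final level is ωB97X-D/def2-TZVP. On the same geometries it delivers a barrier that comes to 16.2 kcal/mol above the separated molecules, in electronic energy at ωB97X-D/def2-TZVP//B3LYP-D3(BJ)/def2-SVP in the gas phase. The step then carries a reaction energy of -44.3 kcal/mol between the separate, relaxed molecules of the two sides, in electronic energy at ωB97X-D/def2-TZVP//B3LYP-D3(BJ)/def2-SVP in the gas phase. And the shift here? With B3LYP-D3(BJ)/def2-SVP as the reference, ωB97X-D/def2-TZVP//B3LYP-D3(BJ)/def2-SVP gives a barrier, counted from the separated molecules, that is 8.3 kcal/mol higher, in electronic energy in the gas phase.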